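On the ring of `CO[c:8]1c(=O)o[cH:4][cH:6][cH:1]1`, C8 carries a methoxy group and is bonded to the carbonyl carbon, while C4 carries a hydrogen and is bonded to the ring oxygen. On `CO[C:3]#[C:7]C`, C3 carries a methoxy group and C7 a methyl group. The reaction as drawn is `CO[c:8]1c(=O)o[cH:4][cH:6][cH:1]1.CO[C:3]#[C:7]C>>CO[C@@:8]12C(=O)O[C@@H:4]([CH:6]=[CH:1]1)[C:7](C)=[C:3]2OC`.

As drawn, from left to right, this step is a Diels-Alder reaction of a 2-pyrone with an alkyne.

Which bonds change? C8-C3 and C4-C7 form in the same step. C8-C1 and C6-C4 each drop to a single bond, and C1-C6 rises to a double bond. C3-C7 goes from the triple bond of the alkyne to a ring double bond.

How high should the climb be? The forecaster reasoned that the pyrone ring would give up its delocalization on the way to the transition state. It thought that the carbonyl group would pull electron density from the diene. It reasoned that the methoxy group on C8 would push density back, and that the mismatch with the electron-rich alkyne would stay moderate. The forecaster thought that an alkyne would be stiffer and less polarizable than an alkene, and that this would add to the barrier. A barrier somewhat above that of a simple diene and alkene pair was expected.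

How far down should the step lead? One would expect two sigma bonds in place of two pi bonds to be a strongly downhill exchange. The forecaster reasoned that the bridged bicyclic skeleton and the lost pyrone stabilization would give part of that back. The step should stay clearly exothermic.

What does the calculation say about the climb? The level is ωB97M-V/def2-TZVP//B3LYP-D3(BJ)/def2-SVP in the gas phase and the energies are given in electronic energy, unless something else is named; a barrier is counted from the separated molecules. The climb to the saddle point comes out as a barrier in electronic energy above the separated molecules at ωB97M-V/def2-TZVP//B3LYP-D3(BJ)/def2-SVP in the gas phase that comes to 23.0 kcal/mol. The blind forecast of 27.0 kcal/mol for the barrier in electronic energy above the separated molecules at ωB97M-V/def2-TZVP//B3LYP-D3(BJ)/def2-SVP in the gas phase was 4.0 kcal/mol too high.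

From where else can the count begin? The two molecules also form a complex, a minimum at the reactant end of the path, and from there the calculation reports a barrier in electronic energy above the complex of the two partners at ωB97M-V/def2-TZVP//B3LYP-D3(BJ)/def2-SVP in the gas phase that comes to 28.6 kcal/mol. Counted from the complex of the two partners the barrier in electronic energy at B3LYP-D3(BJ)/def2-SVP in the gas phase is 7.5 kcal/mol higher than counted from the separated molecules. Keep basis-set superposition in mind: with a double-zeta basis, partners that sit close use each other's basis functions, so the complex and the saddle point both come out a few kcal/mol too low relative to the separated molecules.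

What do other levels make of the same structures? On the geometries optimised at B3LYP-D3(BJ)/def2-SVP, the saddle point's and those of the minima on both sides, the barrier in electronic energy above the separated molecules in the gas phase comes to 17.6 kcal/mol at B3LYP-D3(BJ)/def2-SVP, 20.0 kcal/mol at PBE0-D3(BJ)/def2-TZVP, 22.2 kcal/mol at ωB97X-D/def2-SVP, 26.7 kcal/mol at ωB97X-D/def2-TZVP and 23.0 kcal/mol at ωB97M-V/def2-TZVP. Set against B3LYP-D3(BJ)/def2-SVP, PBE0-D3(BJ)/def2-TZVP//B3LYP-D3(BJ)/def2-SVP raises the barrier, counted from the separated molecules, by 2.4 kcal/mol, both in electronic energy in the gas phase. In the same comparison, set against B3LYP-D3(BJ)/def2-SVP, ωB97X-D/def2-SVP//B3LYP-D3(BJ)/def2-SVP raises the barrier, counted from the separated molecules, by 4.6 kcal/mol, both in electronic energy in the gas phase. Closing this series, set against B3LYP-D3(BJ)/def2-SVP, ωB97X-D/def2-TZVP//B3LYP-D3(BJ)/def2-SVP raises the barrier, counted from the separated molecules, by 9.1 kcal/mol, both in electronic energy in the gas phase.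

What does a surrounding continuum add? Going from the gas phase to a conductor-like polarizable continuum model of toluene at B3LYP-D3(BJ)/def2-SVP, in electronic energy, raises the barrier, counted from the separated molecules, by 1.9 kcal/mol, and going from the gas phase to the SMD (solvation model based on density) continuum model of toluene at B3LYP-D3(BJ)/def2-SVP, in electronic energy, raises the barrier, counted from the separated molecules, by 1.8 kcal/mol. Going from the gas phase to a conductor-like polarizable continuum model of acetonitrile at B3LYP-D3(BJ)/def2-SVP, in electronic energy, raises the barrier, counted from the separated molecules, by 3.6 kcal/mol, and going from the gas phase to the SMD (solvation model based on density) continuum model of acetonitrile at B3LYP-D3(BJ)/def2-SVP, in electronic energy, raises the barrier, counted from the separated molecules, by 3.2 kcal/mol.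

Where does the step lead? The path ends with a reaction energy in electronic energy between the minima at the two ends of the path at ωB97M-V/def2-TZVP//B3LYP-D3(BJ)/def2-SVP in the gas phase that comes to -35.5 kcal/mol. The same path also shows a reaction energy in electronic energy between the minima at the two ends of the path at B3LYP-D3(BJ)/def2-SVP in the gas phase that comes to -30.1 kcal/mol. The free molecules show a reaction energy in electronic energy between the separate, relaxed molecules of the two sides at ωB97M-V/def2-TZVP//B3LYP-D3(BJ)/def2-SVP in the gas phase that comes to -42.9 kcal/mol. The blind forecast of -28.0 kcal/mol for the reaction energy in electronic energy between the separate, relaxed molecules of the two sides at ωB97M-V/def2-TZVP//B3LYP-D3(BJ)/def2-SVP in the gas phase was 14.9 kcal/mol too high.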